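The bonds to be made in `Fc1c(F)c(F)c([C:2]#[N+:5][S-:7])c(F)c1F.C[C:6]#[C:8]Br>>C[c:6]1[c:2](-c2c(F)c(F)c(F)c(F)c2F)[n:5][s:7][c:8]1Br` are C2-C6 and S7-C8. On the left, C2 carries the pentafluorophenyl group and is triply bonded to N5, which bears a formal positive charge, and N5 is joined to S7, which bears a formal negative charge. In the partner, `C[C:6]#[C:8]Br`, a triple bond joins C6, which carries the methyl group, to C8, which carries the bromine atom. On the right, the atoms C2, N5, S7, C8 and C6 stand in one five-membered ring, and C2-N5 and C6-C8 are both ring bonds of the product. The step drawn here, read from left to right, is a 1,3-dipolar cycloaddition of a nitrile sulfide to an alkyne. The saddle point of this step and the minima on both sides were optimised at B3LYP-D3(BJ)/def2-SVP in gas phase; every other level named below is a single point on those structures. How high is the barrier at the level of the optimisation, what reaction energy belongs to the step there, and what do the same structures give at the other levels? Energies are given in electronic energy at B3LYP-D3(BJ)/def2-SVP in the gas phase, unless something else is named, and a barrier is counted from the separated molecules. The calculation finds a barrier in electronic energy above the separated molecules at B3LYP-D3(BJ)/def2-SVP in the gas phase that comes to 10.1 kcal/mol. The step as a whole carries a reaction energy of -82.2 kcal/mol in electronic energy between the separate, relaxed molecules of the two sides at B3LYP-D3(BJ)/def2-SVP in the gas phase. The first single-point level is B3LYP/def2-SVP, the level of the optimisation with its dispersion term left out. What does the barrier come to there? This single point yields a barrier in electronic energy above the separated molecules at B3LYP/def2-SVP//B3LYP-D3(BJ)/def2-SVP in the gas phase that comes to 19.3 kcal/mol. For the step as a whole, the computed value is a reaction energy of -72.2 kcal/mol in electronic energy between the separate, relaxed molecules of the two sides at B3LYP/def2-SVP//B3LYP-D3(BJ)/def2-SVP in the gas phase. At B3LYP-D3(BJ)/def2-SVP, in electronic energy, the D3(BJ) dispersion term lowers the barrier, counted from the separated molecules, by 9.2 kcal/mol. One further single point comes next, again on the same structures. The computed barrier is now a barrier in electronic energy above the separated molecules at B3LYP/6-31G(d)//B3LYP-D3(BJ)/def2-SVP in the gas phase that comes to 19.3 kcal/mol. The step as a whole then has a reaction energy of -74.1 kcal/mol in electronic energy between the separate, relaxed molecules of the two sides at B3LYP/6-31G(d)//B3LYP-D3(BJ)/def2-SVP in the gas phase. In electronic energy in the gas phase, the change from B3LYP-D3(BJ)/def2-SVP to B3LYP/6-31G(d)//B3LYP-D3(BJ)/def2-SVP raises the barrier, counted from the separated molecules, by 9.2 kcal/mol. Outside that comparison, ωB97M-V/def2-TZVP, which benchmarks usually find more accurate, gives this step a barrier of 13.5 kcal/mol and a reaction energy of -91.5 kcal/mol on the same geometries.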